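`CN1[CH2:1][CH:3]=[CH:6][CH2:4]1>>Cn1[cH:1][cH:3][cH:6][cH:4]1.[H][H]`

`CN1[CH2:1][CH:3]=[C:6](C2CCC2)[CH2:4]1>>Cn1[cH:1][cH:3][c:6](C2CCC2)[cH:4]1.[H][H]`

Each of the two reactions drawn here, read from left to right, is a loss of dihydrogen from a five-membered ring (a 1,4-elimination across the ring).

The hydrogen member and the cyclobutyl member share one core: a five-membered ring of one nitrogen and four carbons, with a methyl group on the nitrogen and one carbon-carbon double bond. C1 and C4 are the two methylene carbons, each bonded to the nitrogen. C3 and C6 are the two alkene carbons between them, with C3 bonded to C1 and C6 bonded to C4. Both members change the same bonds as drawn: H1-C1 breaks, C4-H4 breaks, and H1-H4 forms between the two hydrogens. Around the ring, C1-C3 rises to a double bond, C6-C4 rises to a double bond, and C3-C6 drops to a single bond.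

The one difference is the group on C6: a hydrogen in the hydrogen member, a cyclobutyl ring in the cyclobutyl member. C6 takes part in the ring's double bond and sits next to C4, a carbon that loses a hydrogen. The bond from C6 to this group is drawn alike on both sides. Each member gives dihydrogen and a pyrrole with the methyl group on nitrogen; in the cyclobutyl member, the pyrrole keeps the cyclobutyl ring on C6.

Electronic energy and the level B3LYP-D3(BJ)/def2-SVP hold for every barrier here; two barriers that lie 1.0 kcal/mol or less apart count as too close to call; each structure is the one optimised in the gas phase, and the solvent model is laid on it by a single point; for either member a barrier is the height above the reactant at its lowest located minimum. The hydrogen member comes to a barrier of 45.2 kcal/mol in the gas phase, the cyclobutyl member to one of 46.3 kcal/mol; the hydrogen member's is the lower by 1.1 kcal/mol. The barriers in a conductor-like polarizable continuum model of toluene are 44.5 kcal/mol for the hydrogen member and 45.6 kcal/mol for the cyclobutyl member; between the two lies a gap of 1.1 kcal/mol, the hydrogen member being the lower. From the gas phase to the conductor-like model of toluene the hydrogen member's barrier moves by -0.7 kcal/mol and the cyclobutyl member's by -0.7 kcal/mol; the gap, the cyclobutyl member's barrier less the hydrogen member's, stays at +1.1 kcal/mol: no move, to the tenth. For the 213 pairs counted in this class, which 178 reactions make up, by size, the median move is 0.4 kcal/mol for a barrier and 0.1 kcal/mol for a gap, and eight gaps of ten move by 0.1 kcal/mol or less; 60 of the pairs have a gap that is called in the gas phase: in the conductor-like model of toluene the order is kept in 53 of these, turned round in none and too close to call in 7; this pair is among those counted. If a further pair of this class is in question, the gap in the conductor-like model of toluene is usually found within 0.1 kcal/mol of the gap in the gas phase; a single barrier is another matter: its median move, 0.4 kcal/mol, is at least twice the gap's, 0.1 kcal/mol; none of these numbers says how accurate the continuum model is. With 0.0 kcal/mol, the move of this pair's gap lies within the 0.1 kcal/mol that eight of ten keep; the order of the two holds, with the hydrogen member the lower in the gas phase as in the conductor-like model of toluene.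

How often such an estimate holds was counted on some computed cases of the class; for further cases it may hold less often.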